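`F[C:6]([CH:7]=[CH2:8])=[CH2:1].O=C1C=C(Cl)C(=O)[CH:9]=[CH:2]1>>O=C1C=C(Cl)C(=O)[C@@H:9]2[CH2:8][CH:7]=[C:6](F)[CH2:1][C@H:2]12`

`Br[C:6]([CH:7]=[CH2:8])=[CH2:1].O=C1C=C(Cl)C(=O)[CH:9]=[CH:2]1>>O=C1C=C(Cl)C(=O)[C@H:9]2[CH2:8][CH:7]=[C:6](Br)[CH2:1][C@@H:2]12`

As drawn, from left to right, either reaction is a Diels-Alder reaction.

The dienophile is the same in the fluoro member and the bromo member: a quinone, a six-membered ring with two carbonyl groups and one chlorine atom on a ring carbon. Its reacting double bond is C9-C2, the ring bond that carries hydrogen on both carbons and stands between the two carbonyl carbons. The diene in each member is a chain of four carbons, C1, C6, C7 and C8, with double bonds at C6-C1 and C8-C7. Two new bonds form, C8-C9 and C1-C2, and no bond breaks. C9-C2 drops to a single bond, C6-C1 and C8-C7 drop to single bonds, and C7-C6 rises to a double bond. The one group that is changed is the halogen on C6: fluorine in the fluoro member, bromine in the bromo member. C6 is an inner carbon of the diene and takes no new bond partner; it stands next to C1, a carbon that gains the bond to C2. Each product holds a new ring of six atoms, C1, C2, C9, C8, C7 and C6, fused to the original ring along C9-C2. The halogen stays on C6, now a carbon of the ring double bond C7-C6, and the chlorine and both carbonyl groups remain in the original ring.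

The energies in both media rest on the geometries optimised in the gas phase; gaps of 1.0 kcal/mol or less are left uncalled; both members' barriers are counted from the separated molecules; electronic energy and the level B3LYP-D3(BJ)/def2-SVP apply to every barrier here. The fluoro member's barrier stands at 7.5 kcal/mol and the bromo member's at 5.8 kcal/mol in the gas phase; the gap is 1.7 kcal/mol, and the lower barrier is the bromo member's. For the fluoro member the barrier in a conductor-like polarizable continuum model of toluene is 6.6 kcal/mol, for the bromo member it is 5.0 kcal/mol; the gap is 1.6 kcal/mol, and the lower barrier is the bromo member's. With the change of medium the fluoro member's barrier moves by -0.9 kcal/mol and the bromo member's by -0.8 kcal/mol; the gap between the two, counted as the bromo member's barrier less the fluoro member's, changes from -1.7 kcal/mol to -1.6 kcal/mol, by 0.1 kcal/mol. With 3,493 pairs of 3,736 reactions of this class counted, 0.4 kcal/mol is the median size of a barrier's move and 0.2 kcal/mol that of a gap's; eight of ten gaps move by 0.5 kcal/mol or less; among the 2,041 pairs with a called gap in the gas phase the order is the same in the conductor-like model of toluene for 1,891, the other way round for none and too close to call for 150; this pair is among those counted. With a further pair of the class in view, the estimate of the gap in the conductor-like model of toluene is the gap in the gas phase, to within 0.5 kcal/mol in eight cases of ten; against a gap's 0.2 kcal/mol, a barrier's own median move is 0.4 kcal/mol: twice as much or more; none of these numbers says how accurate the continuum model is. With 0.1 kcal/mol, the move of this pair's gap lies within the allowance of 0.5 kcal/mol; the bromo member has the lower barrier in the gas phase and in the conductor-like model of toluene alike: the order holds.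

How often such an estimate holds was counted on some computed cases of the class; for further cases it may hold less often.

On the same geometries the more reliable ωB97M-V/def2-TZVP gives gas-phase barriers of 14.3 kcal/mol for the fluoro member and 12.9 kcal/mol for the bromo member.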